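`COc1cccc(-[n:1]2[n:5][c:3](C)[o:8][c:7]2=O)c1`

We start with the groups on the ring atoms. The ring has five atoms: N1, N5, C3, O8 and C7. N1 carries the methoxyphenyl group, C3 carries a methyl group, and C7 carries a carbonyl oxygen. O8 links C3 to C7, and N5 links N1 to C3. We write the step as `COc1cccc(-[n:1]2[n:5][c:3](C)[o:8][c:7]2=O)c1>>COc1cccc([N-:1][N+:5]#[C:3]C)c1.O=[C:7]=[O:8]`. As drawn, from left to right, this step is a loss of carbon dioxide from a 1,3,4-oxadiazol-2(3H)-one to a nitrile imine. As drawn, the bonds C3-O8 and N1-C7 break, and the ring is gone.

What would a forecaster say from these structures alone? The forecaster reasoned that the ring enjoys some delocalization across the nitrogen, the carbonyl and the ring oxygen. It assumed that the two bonds to be broken are ordinary single bonds. It expected one very stable linear triatomic on the product side, next to one high-energy dipole. The forecaster judged that the aryl ring and the methyl group would stabilize that dipole only moderately. The fragmentation should therefore be uphill in electronic energy, with no entropy to help. The forecaster reasoned that decarboxylations of this sort need strong heating. It reasoned that a plausible reverse barrier added to the reaction energy would give the forward barrier.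

Now we need numbers. Before any energy goes on the board, we agree that barriers are counted from the reactant at its lowest located minimum; unless something else is named they are given in electronic energy, in the gas phase, at ωB97M-V/def2-TZVP//B3LYP-D3(BJ)/def2-SVP. For this saddle point the calculation gives a barrier of 59.4 kcal/mol in electronic energy above the reactant at its lowest located minimum at ωB97M-V/def2-TZVP//B3LYP-D3(BJ)/def2-SVP in the gas phase. On the height of that saddle point, the blind forecast of 40.0 kcal/mol for the barrier in electronic energy above the reactant at its lowest located minimum at ωB97M-V/def2-TZVP//B3LYP-D3(BJ)/def2-SVP in the gas phase lies 19.4 kcal/mol under the calculated value.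

Let us walk through the kinds of energy, starting from that bare electronic number. Zero-point energy is the vibrational energy that a molecule keeps even in its lowest vibrational state. With that term in place we write down a barrier of 55.8 kcal/mol in electronic energy with zero-point energy above the reactant at its lowest located minimum at ωB97M-V/def2-TZVP//B3LYP-D3(BJ)/def2-SVP in the gas phase. Enthalpy gives us a barrier of 56.8 kcal/mol in enthalpy above the reactant at its lowest located minimum at ωB97M-V/def2-TZVP//B3LYP-D3(BJ)/def2-SVP in the gas phase. Free energy brings a barrier of 53.8 kcal/mol in free energy (harmonic, 1 atm) above the reactant at its lowest located minimum at ωB97M-V/def2-TZVP//B3LYP-D3(BJ)/def2-SVP in the gas phase. With the standard state changed, the computed value is a barrier of 53.8 kcal/mol in free energy (harmonic, 1 M) above the reactant at its lowest located minimum at ωB97M-V/def2-TZVP//B3LYP-D3(BJ)/def2-SVP in the gas phase. For the low modes we have a barrier of 54.5 kcal/mol in free energy (low modes after Grimme, 1 atm) above the reactant at its lowest located minimum at ωB97M-V/def2-TZVP//B3LYP-D3(BJ)/def2-SVP in the gas phase. That treatment in the other standard state comes to a barrier of 54.5 kcal/mol in free energy (low modes after Grimme, 1 M) above the reactant at its lowest located minimum at ωB97M-V/def2-TZVP//B3LYP-D3(BJ)/def2-SVP in the gas phase.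

Then the starting point. Up to now we have counted from the reactant at its lowest located minimum. The minimum at the reactant end of the path is a starting point of its own, and from there we read a barrier of 59.4 kcal/mol in electronic energy above the minimum at the reactant end of the path at ωB97M-V/def2-TZVP//B3LYP-D3(BJ)/def2-SVP in the gas phase.

Where does the step lead? The path closes with a 44.6 kcal/mol reaction energy in electronic energy between the minima at the two ends of the path at ωB97M-V/def2-TZVP//B3LYP-D3(BJ)/def2-SVP in the gas phase. The geometry level has a 38.5 kcal/mol reaction energy in electronic energy between the minima at the two ends of the path at B3LYP-D3(BJ)/def2-SVP in the gas phase. The separated products give a 49.8 kcal/mol reaction energy in electronic energy between the separate, relaxed molecules of the two sides at ωB97M-V/def2-TZVP//B3LYP-D3(BJ)/def2-SVP in the gas phase. The blind forecast of 22.0 kcal/mol for the reaction energy in electronic energy between the separate, relaxed molecules of the two sides at ωB97M-V/def2-TZVP//B3LYP-D3(BJ)/def2-SVP in the gas phase lies 27.8 kcal/mol under the calculated value.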